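Student: What happens when the radical carbon on this ring meets the allyl group beside it?

Tutor: Which bond has to form, and how close do its two carbons stand at the transition state? Let us begin with the drawing: `c12c(c3c([nH]1)cccc3)[c:2]c(nc2[C@H](C)O)OC[CH:9]=[CH2:6]>>[CH2:6][C@@H:9]1[c:2]2c3c(c(nc2OC1)[C@@H](O)C)[nH]c1ccccc31`

The change drawn is a closure of a five-membered ring by an aryl radical on an allyl group.

Read the reactant atom by atom. C2 is the ring carbon that carries the unpaired electron. One of its ring neighbours bears an oxygen, that oxygen bears a methylene group, and the methylene group bears C9. C9 is double-bonded to C6, the terminal carbon of the allyl group. Besides these two carbons, C9 carries one hydrogen. The side chain with the hydroxyl group stands on another ring carbon.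

Now compare the two sides of the drawing. The new bond is C9-C2, and it closes a ring through the oxygen and the methylene group. C6-C9 turns into a single bond, and in the product C6 is a methylene carbon with the unpaired electron.

Two questions about the geometry are open. How far apart are C9 and C2 where the energy peaks? How long is C6-C9 there?

The computation yields C9-C2 at 2.29 Å at the transition state, and a C9-C2 distance of 1.51 Å at the end of the path. For the other bond, the optimised structures have C6-C9 at 1.32 Å at the reactant end, a C6-C9 distance of 1.35 Å in the transition structure and a C6-C9 distance of 1.48 Å at the path's product end.

How high is the barrier, and where does the step finish? For the energies, the scale is gas-phase free energy (low modes treated after Grimme, at 298 K and 1 atm), from the starting minimum. The source of geometries and energies is OrbMol v2 (a neural network potential). This ring closure has a barrier that comes to 2.6 kcal/mol. The step carries a -33.4 kcal/mol reaction energy between the path's two minima. The path was traced from one starting conformer. The potential was trained to match ωB97M-V with def2-TZVPD.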